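Right, everyone, look at the two partners, `CC[C:1]#[N+:9][O-:7]` and `O=C[C:3](Cl)=[CH2:8]`. What sits on the reacting atoms? In the nitrile oxide, C1 carries an ethyl group and a triple bond to N9. N9 bears a formal plus charge and is joined to O7, which bears a formal minus charge. In the other partner, the double bond runs between C3 and C8. C3 carries a chlorine atom and a formyl group, so the formyl carbon stands right next to a reacting atom. C8 is a methylene end with two hydrogens. Neither partner contains a ring.

Now the reaction as drawn: `CC[C:1]#[N+:9][O-:7].O=C[C:3](Cl)=[CH2:8]>>CC[C:1]1=[N:9][O:7][CH2:8][C@@:3]1(Cl)C=O`. What has changed? Two bonds form. C1-C3 forms and ties the carbon of the nitrile oxide to the carbon with the chlorine atom. O7-C8 forms and ties the oxygen to the methylene end. Walk around the product and you pass C1, N9, O7, C8 and C3: a ring of five atoms as drawn. The triple bond C1-N9 drops to a double bond. The double bond C3-C8 drops to a single bond. And the formal charges? N9 and O7 bear none in the product.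

What about the groups? The ethyl group stays on C1. The chlorine atom and the formyl group both stay on C3, which now has four different neighbours and is drawn with a defined configuration. The formyl carbon keeps its double bond to oxygen. The arrow covers a single step, and both new bonds belong to its one saddle point. At that transition state the reacting atoms form a ring of five atoms, and the carbonyl of the formyl group lies s-trans to the reacting double bond C3-C8.

No structure was relaxed in a solvent: each number there rests on single points at the gas-phase geometries and is set against the gas phase; energies are electronic, at B3LYP-D3(BJ)/def2-SVP, the barrier counted from the complex of the two partners; 0.5 kcal/mol or less counts as about the same. The calculation finds a barrier of 15.2 kcal/mol in the gas phase. For acetonitrile, the conductor-like model raises the barrier by 0.1 kcal/mol; SMD raises it by 0.1 kcal/mol: both count as about the same as in the gas phase. For toluene, the conductor-like model raises the barrier by 0.1 kcal/mol; SMD raises it by 0.4 kcal/mol: both count as about the same as in the gas phase. In the conductor-like model the barrier comes out about the same in acetonitrile and in toluene: 0.0 kcal/mol apart. The charges are IAO charges. The labelled atoms are C1 with its ethyl group, N9, O7, C3 with its chlorine atom and formyl group, and C8 at the methylene end; at them C1-C3 and O7-C8 form, C1-N9 drops to a double bond, and C3-C8 drops to a single bond. Signs aside, the labelled atoms bear 0.12 e less charge at the transition state than at the reactant end of the path. Take 100 steps computed alike whose labelled atoms bear over 0.10 e less charge, signs aside, at the transition state: acetonitrile in the conductor-like model lowers the barrier in 31 of them, leaves it about the same in 37 and raises it in 32; this step is among the 37 with about the same barrier; in SMD acetonitrile leaves this step's barrier about the same.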